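A para-methoxyphenyl group on a ring nitrogen and a methyl group on a ring carbon can be read off the structures as drawn: `COc1ccc(-[n:9]2[n:8][c:3](C)[o:2][c:7]2=O)cc1>>COc1ccc([N-:9][N+:8]#[C:3]C)cc1.O=[C:7]=[O:2]`. As drawn, from left to right, this step is a loss of carbon dioxide from a 1,3,4-oxadiazol-2(3H)-one to a nitrile imine.

The aryl group stands on N9 and the methyl group on C3. C7, the other ring carbon, bears an exocyclic carbonyl oxygen and no carbon substituent. N8 and O2 bear no substituent. The ring has five members, in the sequence N9, N8, C3, O2, C7: N9 is bonded to both N8 and C7, and O2 bridges C3 and C7. Each ring carbon is therefore bonded to O2, while the two ring nitrogens stand side by side across the ring from it. The reactant as drawn carries no formal charge.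

Two ring bonds break, C3-O2 and N9-C7, and these two share no atom. Losing both cuts the ring into two fragments: one holds C7 and O2, the other holds N9, N8 and C3. In the first fragment, C7-O2, a single bond in the ring, rises to a double bond. In the second, C3-N8, a double bond as drawn, rises to a triple bond. N8-N9 is drawn as a single bond on both sides of the arrow.

What is new in the open-chain product is its pair of formal charges and its triple bond: N9 bears a negative charge beside its aryl group, N8 bears a positive charge, and C3 keeps its methyl group at the end of the triple bond. The carbonyl oxygen on C7 and O2 are now the two oxygens of carbon dioxide.

Both barriers count from the reactant at its lowest located minimum, at B3LYP-D3(BJ)/def2-SVP, with geometries and harmonic frequencies of that level, as an ideal gas at 298.15 K and 1 atm; in this class one molecule passes through the saddle point. From electronic to Gibbs free energy a barrier adds three changes: zero-point energy, thermal enthalpy, and entropy times minus the temperature. In electronic energy 54.6 kcal/mol, in free energy 49.1 kcal/mol: this reaction's correction comes to -5.5 kcal/mol. One molecule keeps its translation and nearly all its rotation: the entropy term alone comes to -2.8 kcal/mol. 83 reactions counted for the class: a median correction of -5.0 kcal/mol, four in five between -5.7 kcal/mol and -4.2 kcal/mol; here it lies inside that range. Taking 5.0 kcal/mol off the electronic barrier of each of these reactions gave the one in free energy to within 0.8 kcal/mol in at least four cases in five: the margin to keep. Here: 49.6 kcal/mol with the median correction, 49.1 kcal/mol by the calculation: 0.5 kcal/mol apart, inside the margin.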